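In `C=C[N+:6]([O-:4])=[CH2:1]` the carbon C1 is a terminal methylene end, drawn with a double bond to N6. N6 carries a formal positive charge, the oxygen O4 next to it a formal negative one, and the third group on N6 is a vinyl group. The partner is `[H][H]`, two hydrogen atoms, Ha and Hb, held by a single bond.

The product `C=C[N:6]([OH:4])[CH3:1]` shows where these atoms end up. Hb sits on C1, which has become a methyl group, and Ha sits on O4, which has become a hydroxyl group. Two bonds form, C1-Hb and O4-Ha, and one bond breaks, Ha-Hb. C1-N6 drops to a single bond, and the formal charges on N6 and O4 are gone. The vinyl group is drawn the same on both sides of the arrow.

Which atoms take part? C1, N6, O4, Ha and Hb, and at the transition state the reacting atoms form a ring of five atoms.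

Three questions remain open. How many stages does the path have? Where on it does the transition state lie? How far have the changing bonds come there?

Two conventions are needed for the answers. On the bonds, the charges are IAO charges and the bond orders are of Wiberg's kind, in the IAO basis. On the energies, unless something else is named, an energy here is an electronic energy at B3LYP-D3(BJ)/def2-SVP in the gas phase, and a barrier is counted from the complex of the two partners.

The number of stages is settled at once: the path runs in one stage.

Next comes the place of the saddle point, and here the transition state comes at 58% of the stretch of the path in which the bonds change. Judged by how far the bond changes have come, the transition state is central.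

What is there to look at in the molecule at that place? The two contacts from the hydrogen atoms to C1 and to O4, and the link between the hydrogen atoms themselves. In the calculation, 58% into the stretch of the path in which the bonds change, the electronic energy at B3LYP-D3(BJ)/def2-SVP in the gas phase stands at 21.4 kcal/mol above the complex of the two partners; C1-Hb is 1.68 Å long (bond order 0.36), O4-Ha is 1.38 Å long (0.38), Ha-Hb is 0.97 Å long (0.52). For the breaking bond and the new bond to oxygen there is a direct comparison: at the transition state, Ha-Hb and O4-Ha are about equally far along.

How high is the climb to this point? The path itself has a 21.4 kcal/mol barrier in electronic energy above the complex of the two partners at B3LYP-D3(BJ)/def2-SVP in the gas phase. A single-point energy on the same geometries yields a 24.2 kcal/mol barrier in electronic energy above the complex of the two partners at ωB97M-V/def2-TZVP//B3LYP-D3(BJ)/def2-SVP in the gas phase.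

Where along the path does each bond reach the middle of its own change? For the bond that breaks, Ha-Hb reaches half of its change at 60% of the stretch of the path in which the bonds change. For the two that form, O4-Ha reaches half of its change at 62% of that stretch, and C1-Hb reaches half of its change at 66% of that stretch.

What is left to follow lies beyond the saddle point, near the product end. The things to look at there are the methyl group at C1, the hydroxyl group at O4 and the distance between the two hydrogen atoms: 97% into the stretch of the path in which the bonds change, the electronic energy at B3LYP-D3(BJ)/def2-SVP in the gas phase stands at 12.5 kcal/mol below the complex of the two partners; C1-Hb is 1.27 Å long (bond order 0.87), O4-Ha is 1.00 Å long (0.81), Ha-Hb is 1.53 Å long (0.05).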